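We begin where the forecaster begins, with the structures, the bonds that change and the question asked; every number of the calculation stays hidden from it. As drawn, from left to right, this step is a [2+2] cycloaddition of two ketenes to a 4-alkylidene beta-lactone (the diketene type). Partner A is `CC[CH:6]=[C:8]=O`, which bears C6 and C8, and partner B is `[O:5]=[C:1]=CBr`, which bears C1 and O5.

Let us read the drawing. Partner A carries an ethyl group on C6, and partner B carries a bromine on the carbon next to C1. In partner A, C6 and C8 are joined by a double bond, and in partner B, C1 and O5 are joined by a double bond. Two bonds form, C6-C1 and C8-O5. The drawn product has a four-membered ring. In it C8 keeps its carbonyl oxygen, and C1 keeps an exocyclic double bond to the bromine-bearing carbon.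

From these drawings one would expect terminal C6 to act as a nucleophile and central C1 as an electrophile. The forecaster reasoned that the ethyl group should strengthen the first role and that the bromine should strengthen the second. It reasoned that C6-C1 would therefore lead the reaction, at a typical distance for a partly formed carbon-carbon bond. The forecaster expected C8-O5 to stay long, since O5 would reach toward C8 only once the carbon-carbon interaction had built up charge there. With one bond so undeveloped and both ketene fragments close to linear, the transition state should lie on the early side of the path. For the barrier, the forecaster assumed that the electronic part would carry the full entropy cost of joining two molecules.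

Now to the optimised saddle point, where the calculation places C6-C1 at 1.74 Å at the transition state. The forecast of 2.10 Å for C6-C1 came out 0.36 Å too long. The other contact in this structure is C8-O5 at 2.46 Å. On that distance, the forecast of 2.70 Å for C8-O5 came out 0.24 Å too long. For scale, we write beside them C6-C1 at 1.51 Å at the product end of the path and C8-O5 at 1.40 Å.

We switch from lengths to electrons: by bond order is meant the Wiberg bond order in the IAO basis, by charge the IAO charge, at B3LYP-D3(BJ)/def2-SVP. The saddle point carries C6-C1 with a bond order of 0.63 at the transition state and C8-O5 with a bond order of 0.11. The two ketene double bonds in the same structure show C6-C8 with a bond order of 1.25 and C1-O5 with a bond order of 1.52. On average the two forming bonds stand at 37% of their change in bond order. The calculation adds a synchronicity of 0.31 at the transition state. The blind forecast that the transition state would be early holds: this is an early transition state. The path has a single stage.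

Which frontier orbitals face each other across the two molecules? Partner A offers the HOMO of partner A at -6.3 eV at B3LYP-D3(BJ)/def2-SVP, and partner B offers the LUMO of partner B at -2.3 eV at B3LYP-D3(BJ)/def2-SVP. The gap from the HOMO of partner B to the LUMO of partner A at B3LYP-D3(BJ)/def2-SVP, 5.5 eV, is larger than the gap from the HOMO of partner A to the LUMO of partner B at B3LYP-D3(BJ)/def2-SVP, 3.9 eV. And where do the electrons go? Partner A has given up 0.48 e of charge at the transition state, and partner B has taken up 0.48 e of charge at the transition state.

Now we turn to the energies: barriers are counted from the separated molecules; unless something else is named they are given in free energy (low modes after Grimme, 1 atm), in the gas phase, at ωB97M-V/def2-TZVP//B3LYP-D3(BJ)/def2-SVP. We split the saddle point into its two distorted partners: the 11.4 kcal/mol of electronic energy to distort partner A, the 30.5 kcal/mol of electronic energy to distort partner B and the electronic interaction energy of -27.4 kcal/mol between them add up to the barrier of 14.5 kcal/mol in electronic energy above the separated molecules at B3LYP-D3(BJ)/def2-SVP in the gas phase. From one side of the step to the other, the calculation arrives at a -17.9 kcal/mol reaction energy in free energy (low modes after Grimme, 1 atm) between the separate, relaxed molecules of the two sides at ωB97M-V/def2-TZVP//B3LYP-D3(BJ)/def2-SVP in the gas phase. For the climb itself, keeping the structures of the saddle point and of the minima on both sides as B3LYP-D3(BJ)/def2-SVP gave them, the barrier in free energy (low modes after Grimme, 1 atm) above the separated molecules in the gas phase is 29.1 kcal/mol at B3LYP-D3(BJ)/def2-SVP, 30.6 kcal/mol at B3LYP-D3(BJ)/def2-TZVP, 26.6 kcal/mol at PBE0-D3(BJ)/def2-TZVP, 31.5 kcal/mol at ωB97X-D/def2-TZVP and 30.2 kcal/mol at ωB97M-V/def2-TZVP. The blind forecast of 28.0 kcal/mol for the barrier in free energy (low modes after Grimme, 1 atm) above the separated molecules at ωB97M-V/def2-TZVP//B3LYP-D3(BJ)/def2-SVP in the gas phase came out 2.2 kcal/mol too low.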